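`[RhH2+:5]<-1<-2(<-[CH2:1]=[CH:3]1C[C@@H]1N=C(N)C=C(C1)C)(<-[P:4](c1ccccc1)(c1ccccc1)CC[P:2]2(c1ccccc1)c1ccccc1)<-[OH]C>>[RhH+:5]<-1([C@H:3]([CH3:1])C[C@@H]2N=C(C=C(C)C2)N)(<-[OH]C)<-[P:4](c2ccccc2)(CC[P:2]1(c1ccccc1)c1ccccc1)c1ccccc1`

The drawing opens at a six-membered ring in which a ring nitrogen is doubly bonded to a carbon bearing an amino group, and a methyl group sits on the ring's carbon-carbon double bond. From the ring's stereocentre, bonded to that nitrogen, a methylene link leads to C3, and C3 is doubly bonded to the end carbon C1, the pair sitting side-on on Rh5. Arrows in the drawing mark ligand atoms that lend electrons to the metal, and arrows from neighbouring carbons stand for one side-on hold. Rh5 also holds H5 and a further hydrogen, and P4 and P2 are its phosphorus donors. The ligands of Rh5 at the start include bis(diphenylphosphino)ethane and methanol. The step is a hydride shift from a cationic rhodium dihydride to the end carbon of a bound alkene. At the start the alkene is already lined up with the bond from Rh5 to H5. The neural network potential OrbMol v2 produced the geometries and energies.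

A blind forecast came first; the forecaster saw the drawing, the type of step and a note on the start, and no number. The forecaster took the metal for a trivalent, cationic, electron-poor centre that held the alkene mainly by donation and had already polarised it, and judged that a hydride lined up with the alkene needed little reorganisation to reach the unhindered end carbon through a compact arrangement. Rhodium staying on the more substituted carbon seemed to bring some crowding against the phenyl groups, which was thought to raise the barrier slightly, though the ring lay a carbon away and limited the strain. The other hydride, the chelating phosphines and the weakly held methanol were taken as spectators, and the remote amidine ring as a source of only small long-range effects. From the usual speed of such hydride migrations, the forecaster settled on a low barrier. The saddle point was pictured as early to central, with the hydrogen keeping substantial bonding to rhodium as it bridged toward C1, and its bond to the metal stretching only modestly.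

The calculation then followed the same step. OrbMol v2 aims to copy ωB97M-V/def2-TZVPD, and a small network taught at that level on like steps corrected its electronic energies. The complex holds a single positive charge overall, and no counterion was included. Counting starts at the first minimum, in gas-phase electronic energy. The calculation places a saddle point 4.2 kcal/mol above the start. One starting conformer lies behind the barrier. For the barrier the forecast stood at 7.0 kcal/mol, 2.8 kcal/mol too high. End minus start comes to -0.3 kcal/mol, and the two count as level. Electronic energies hold no zero-point energy, and a hydrogen moves in this step. Forms with the ligands rearranged were not computed.

The geometry follows the hydrogen from Rh5 to C1. C1-H5 forms, and Rh5-H5 and Rh5-C1 pass into an agostic contact. Rh5-H5 is 1.57 Å in the starting form, 1.62 Å at the top of the barrier and 1.84 Å in the final form. On Rh5-H5 at the transition state the forecaster offered 1.64 Å, which is 0.02 Å too long. The saddle-point length of C1-H5 is left out, as the method fixes it less well. In the final form C1-H5 is 1.19 Å. Rh5-C1 stands at 2.23 Å at the top of the barrier, against 2.26 Å in the starting form and 2.31 Å in the final form. The remaining bonds at the metal come next. At the top of the barrier C3-C1 measures 1.42 Å; it is 1.37 Å in the starting form and 1.49 Å in the final form. Rh5-C3 moves from 2.14 Å at the top of the barrier to 2.05 Å in the final form. Rh5-P4 moves from 2.39 Å in the starting form to 2.32 Å at the top of the barrier and to 2.24 Å in the final form. Rh5-P2 is 2.27 Å in the starting form, 2.31 Å at the top of the barrier and 2.36 Å in the final form. At the end H5 and C1 are held by Rh5 in an agostic contact, which the drawing does not show.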